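`[H]/[N:1]=[CH:7]\C.C=C[CH:9]([CH:3]=C)[NH2:5]`

C7-C3 and N1-H5 have to form, and C9-C3 and H5-N5 have to break, in the reaction `[H]/[N:1]=[CH:7]\C.C=C[CH:9]([CH:3]=C)[NH2:5]>>C=[CH:3][CH:7](C)[NH2:1].[H]/[N:5]=[CH:9]/C=C`. A class here gathers steps in which the same bonds change; in this step a carbon-carbon bond forms, a hydrogen-nitrogen bond forms, a carbon-carbon bond breaks, a hydrogen-nitrogen bond breaks, a carbon-nitrogen single bond becomes a double bond and a carbon-nitrogen double bond becomes a single bond; its fellow members are steps that start from two molecules, from a public data set, recomputed here. Membership goes by the changing bonds and by which of them share an atom, not by what else the molecules bear; the largest member has 10 non-hydrogen atoms.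

One molecule, `[H]/[N:1]=[CH:7]\C`, is an imine: N1 is doubly bonded to C7 and carries one hydrogen, and C7 carries a methyl group and one hydrogen. The other molecule, `C=C[CH:9]([NH2:5])[CH:3]=C`, is a primary amine: N5 stands on C9 with two hydrogens, H5 among them, and C9 also bears one hydrogen and two vinyl groups. C3 is the inner carbon of one of these vinyl groups, the one that takes part in the step. C9-C3 breaks, and that vinyl group leaves C9. C7-C3 forms, and the vinyl group is joined to C7. H5 changes nitrogen: H5-N5 breaks and N1-H5 forms. C9-N5 rises to a double bond, and C7-N1 drops to a single bond. At the saddle point the reacting atoms C7, C3, C9, N5, H5 and N1 form a ring of six atoms. In the amine `C=[CH:3][CH:7](C)[NH2:1]`, C7 now bears a methyl group, a vinyl group, one hydrogen and the amino group of N1; in the imine `[H]/[N:5]=[CH:9]/C=C`, C9 bears one hydrogen and one vinyl group, and N5 bears one hydrogen.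

B3LYP-D3(BJ)/def2-SVP, gas phase, for energies, geometries and harmonic frequencies alike; in this class two molecules meet at the saddle point, and both barriers count from the separated molecules. To the electronic barrier is added the change in zero-point energy, the energy that a molecule's vibrations keep even at absolute zero. A correction of -2.0 kcal/mol leads from this step's barrier of 49.9 kcal/mol in electronic energy to 47.9 kcal/mol with zero-point energy. The class is counted over 91 steps: their median correction is -1.6 kcal/mol, and four in five of them fall between -3.0 kcal/mol and -0.1 kcal/mol; the step told here lies inside that range. Taking 1.6 kcal/mol off the electronic barrier of each of these steps gave the one with zero-point energy to within 1.5 kcal/mol in at least four cases in five: the margin to keep. Checked on this step itself: 48.3 kcal/mol from the rule, 47.9 kcal/mol from the calculation, a distance of 0.4 kcal/mol, inside the margin. On the same geometries the more reliable ωB97M-V/def2-TZVP gives this step an electronic barrier of 63.3 kcal/mol.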